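Can you walk me through this step, `C[SiH:1](C)[C:7](c1cc(F)cc(F)c1)=[O:6]>>C[SiH:1](C)[O:6][C:7]c1cc(F)cc(F)c1`, and tell me how high its barrier is?

Gladly, and let us take it slowly, starting with what is drawn. On the left, C7 carries a phenyl ring with two fluorine atoms and is doubly bonded to O6. Si1 sits on C7 and carries two methyl groups and one hydrogen. On the right, Si1 sits on O6, and C7 has only O6 and the ring as neighbours. So Si1-O6 forms, Si1-C7 breaks, and C7-O6 drops to a single bond.

The step drawn here, read from left to right, is a 1,2-shift of silicon from carbon to oxygen in an acylsilane.

Before any numbers, think about what the structures suggest. From the drawing one would expect silicon to migrate with silicon, carbon and oxygen all bonded at once. The forecaster reasoned that a large, polarizable silicon should take up the oxygen lone pair before it released carbon, and that Si1-O6 would therefore change before Si1-C7. It reasoned that a strong carbon-oxygen double bond would be traded for a silicon-oxygen single bond and an electron-deficient carbon, so the step should be uphill. An uphill step should have a late transition state resembling the product. The forecaster expected no intermediate, so the path should run in one stage through one barrier. It guessed a value for that barrier as well.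

Now to the calculation, and first to its terms. The level is B3LYP-D3(BJ)/def2-SVP in the gas phase, the energies are given in electronic energy and a barrier is counted from the minimum at the reactant end of the path, unless something else is named. By bond order is meant the Wiberg bond order in the IAO basis, by charge the IAO charge.

Our first stop on the path is the saddle point. Where does the transition state lie? The transition state lies at 33% of the stretch of the path in which the bonds change. Keep your eye on Si1, O6 and C7: 33% of the way along the stretch of the path in which the bonds change, the electronic energy at B3LYP-D3(BJ)/def2-SVP in the gas phase lies 36.8 kcal/mol above the minimum at the reactant end of the path; Si1-O6 measures 1.86 Å (bond order 0.41), Si1-C7 measures 2.05 Å (0.49).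

How high is the barrier? The calculation gives a barrier of 29.9 kcal/mol above the minimum at the reactant end of the path, in electronic energy at ωB97M-V/def2-TZVP//B3LYP-D3(BJ)/def2-SVP in the gas phase. Beside it stands a barrier of 36.8 kcal/mol above the minimum at the reactant end of the path, in electronic energy at B3LYP-D3(BJ)/def2-SVP in the gas phase. The blind forecast of 30.0 kcal/mol for the barrier in electronic energy above the minimum at the reactant end of the path at B3LYP-D3(BJ)/def2-SVP in the gas phase was 6.8 kcal/mol too low.

Turning to the place of the saddle point among the bond changes, the blind forecast that the transition state would be late does not hold: early or late is judged here by the bond orders: on average the two forming and breaking bonds have come 52% of their way at the transition state (early under 40%, late over 60%), which makes it central; the place on the way, in per cent of the stretch, is a second measure.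

Do the two silicon bonds change together or one after the other? The blind forecast that Si1-O6 would change before Si1-C7 along the path stays open: the calculation does not settle it.

The forecast that the path would run in one stage holds: along the path the bonds change in one stage.

Next, look again at Si1-O6 and Si1-C7: 98% of the way along the stretch of the path in which the bonds change, the electronic energy at B3LYP-D3(BJ)/def2-SVP in the gas phase lies 31.9 kcal/mol above the minimum at the reactant end of the path; Si1-O6 measures 1.76 Å (bond order 0.63), Si1-C7 measures 2.46 Å (0.10). The step as a whole has a reaction energy that comes to 30.6 kcal/mol between the minima at the two ends of the path, in electronic energy at B3LYP-D3(BJ)/def2-SVP in the gas phase.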